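`FC(F)/[CH:4]=[CH:7]/[CH2:9][Si:5](F)(F)F`

A: Start with the reactant as drawn. C4 carries a difluoromethyl group and is double-bonded to C7. C7 is bonded to the methylene carbon C9, and C9 carries Si5 with its three fluorine atoms.

B: And the other side of the arrow?

A: Here is the whole reaction: `FC(F)/[CH:4]=[CH:7]/[CH2:9][Si:5](F)(F)F>>FC(F)[C@H:4]([CH:7]=[CH2:9])[Si:5](F)(F)F`. On the right, Si5 stands on C4, beside the difluoromethyl group, and C9 has become a methylene end double-bonded to C7.

B: What do you call that?

A: As drawn, from left to right, this step is a 1,3-silyl shift of an allylsilane.

B: Which bonds change?

A: Si5-C4 forms and Si5-C9 breaks. C7-C4 drops to a single bond, and C9-C7 rises to a double bond.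

B: How high is the saddle point on the way there? And how far does that height depend on the kind of energy quoted?

A: Energies are given in electronic energy at ωB97M-V/def2-TZVP//B3LYP-D3(BJ)/def2-SVP in the gas phase and a barrier is counted from the reactant at its lowest located minimum, unless something else is named. The step faces a barrier of 45.7 kcal/mol above the reactant at its lowest located minimum, in electronic energy at ωB97M-V/def2-TZVP//B3LYP-D3(BJ)/def2-SVP in the gas phase.

B: Now add the zero-point energy.

A: The step then shows a barrier of 45.1 kcal/mol above the reactant at its lowest located minimum, in electronic energy with zero-point energy at ωB97M-V/def2-TZVP//B3LYP-D3(BJ)/def2-SVP in the gas phase.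

B: And enthalpy?

A: Here we have a barrier of 44.5 kcal/mol above the reactant at its lowest located minimum, in enthalpy at ωB97M-V/def2-TZVP//B3LYP-D3(BJ)/def2-SVP in the gas phase.

B: Free energy?

A: The step shows a barrier of 47.5 kcal/mol above the reactant at its lowest located minimum, in free energy (harmonic, 1 atm) at ωB97M-V/def2-TZVP//B3LYP-D3(BJ)/def2-SVP in the gas phase.

B: What happens when the low modes are treated differently?

A: That treatment brings a barrier of 46.5 kcal/mol above the reactant at its lowest located minimum, in free energy (low modes after Grimme, 1 atm) at ωB97M-V/def2-TZVP//B3LYP-D3(BJ)/def2-SVP in the gas phase.

B: What do those changes look like at the level of the geometries?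

A: At B3LYP-D3(BJ)/def2-SVP in the gas phase, free energy (harmonic, 1 atm) in place of electronic energy raises the barrier, counted from the reactant at its lowest located minimum, by 1.8 kcal/mol. For the other treatment of the low modes, at B3LYP-D3(BJ)/def2-SVP in the gas phase, free energy (low modes after Grimme, 1 atm) in place of electronic energy moves the barrier, counted from the reactant at its lowest located minimum, by 0.8 kcal/mol: the two values count as about the same.

B: What is the standard state, exactly?

A: It is the reference pressure or concentration to which a free energy is referred, and for a dissolved species it is a chosen concentration.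

B: So change it.

A: The harmonic treatment now shows a barrier of 47.5 kcal/mol above the reactant at its lowest located minimum, in free energy (harmonic, 1 M) at ωB97M-V/def2-TZVP//B3LYP-D3(BJ)/def2-SVP in the gas phase. Beside it stands a barrier of 46.5 kcal/mol above the reactant at its lowest located minimum, in free energy (low modes after Grimme, 1 M) at ωB97M-V/def2-TZVP//B3LYP-D3(BJ)/def2-SVP in the gas phase.

B: From where else can the count begin?

A: The minimum at the reactant end of the path offers a starting point of its own, and from it the step shows a barrier of 45.7 kcal/mol above the minimum at the reactant end of the path, in electronic energy at ωB97M-V/def2-TZVP//B3LYP-D3(BJ)/def2-SVP in the gas phase.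

B: Where does the step lead?

A: The geometry level shows a reaction energy that comes to 1.6 kcal/mol between the minima at the two ends of the path, in electronic energy at B3LYP-D3(BJ)/def2-SVP in the gas phase.

B: And the energy level we began with?

A: It shows a reaction energy that comes to 2.6 kcal/mol between the minima at the two ends of the path, in electronic energy at ωB97M-V/def2-TZVP//B3LYP-D3(BJ)/def2-SVP in the gas phase.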